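`CC[C:8](C)=[N+:5]=[N-:3].FC(F)(F)[C:7]#[CH:4]>>CC[C@:8]1(C)[N:5]=[N:3][C:7](C(F)(F)F)=[CH:4]1`

`COC(=O)[C:8](C)=[N+:5]=[N-:3].FC(F)(F)[C:7]#[CH:4]>>COC(=O)[C@:8]1(C)[N:5]=[N:3][C:7](C(F)(F)F)=[CH:4]1`

Read from left to right, both reactions drawn here are of one class: each is a 1,3-dipolar cycloaddition of a diazo compound to an alkyne.

In both reactions the alkyne is the same: a terminal alkyne with a hydrogen on C4 and a trifluoromethyl group on C7. The diazo compound in the ethyl member and the one in the methoxycarbonyl member also share their reacting end: C8 is double-bonded to N5 and N5 to N3, with a positive charge drawn on N5 and a negative charge on N3, and C8 carries a methyl group. Two bonds form in each reaction, C8-C4 and N3-C7, and no bond breaks as drawn. C8-N5 drops to a single bond, and C4-C7 goes from a triple bond to a double bond. The one group that changes sits directly on C8, an atom that forms one of the new bonds: an ethyl group in the ethyl member, and a methoxycarbonyl group, joined through its carbonyl carbon, in the methoxycarbonyl member. Each product is a neutral five-membered ring made of C8, N5, N3, C7 and C4, with a double bond between N5 and N3 and another between C7 and C4. C8 ends up as a ring carbon with no hydrogen, holding the methyl group and the changed group, and the trifluoromethyl group stays on C7.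

A gap is called only where it is larger than 1.0 kcal/mol; the kind of energy and the medium stay the same throughout: electronic energy, in the gas phase; the zero of both barriers is the separated molecules; no structure is optimised anew for either level: the geometries are those of B3LYP-D3(BJ)/def2-SVP.

The barriers at M06-2X/def2-TZVP are 7.0 kcal/mol for the ethyl member and 14.4 kcal/mol for the methoxycarbonyl member; the gap is 7.4 kcal/mol, and the lower barrier is the ethyl member's.

The ethyl member's barrier stands at 5.8 kcal/mol and the methoxycarbonyl member's at 12.6 kcal/mol at ωB97M-V/def2-TZVP: the two lie 6.8 kcal/mol apart, and the ethyl member has the lower barrier.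

Set against M06-2X/def2-TZVP, ωB97M-V/def2-TZVP moves the ethyl member's barrier by -1.2 kcal/mol and the methoxycarbonyl member's by -1.8 kcal/mol; the gap between the two, counted as the methoxycarbonyl member's barrier less the ethyl member's, changes from +7.4 kcal/mol to +6.8 kcal/mol, by 0.6 kcal/mol.

Taking the counted pairs of the class together, 329 pairs of 315 reactions, a barrier's move has a median size of 1.7 kcal/mol, a gap's move one of 0.2 kcal/mol, and eight of ten gaps move by no more than 0.5 kcal/mol; among the 252 pairs with a called gap at M06-2X/def2-TZVP the order is the same at ωB97M-V/def2-TZVP for 239, the other way round for none and too close to call for 13; the count holds this pair too.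

As for a further pair of this class, the gap at M06-2X/def2-TZVP stands for the gap at ωB97M-V/def2-TZVP, give or take 0.5 kcal/mol in eight cases of ten; a barrier by itself moves by 1.7 kcal/mol in the median, at least twice as far as a gap (0.2 kcal/mol); what is counted is how the change of level carries through a pair, not the error of either level.

With 0.6 kcal/mol, the move of this pair's gap lies beyond the 0.5 kcal/mol that eight of ten keep; the order of the two holds, with the ethyl member the lower at M06-2X/def2-TZVP as at ωB97M-V/def2-TZVP.

How often such an estimate holds was counted on some computed cases of the class; for further cases it may hold less often.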